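`C[C@H:1]1[CH:5]=[C:3](c2ccccc2Cl)[CH2:8][C:6]1=[O:9]`

Start with what is on the ring. The ring as drawn is a five-membered ketone. The carbonyl carbon C6 carries O9 and is bonded to two ring carbons: C1, which bears a methyl group and one hydrogen, and C8, a plain methylene. A ring double bond joins C5 and C3. C5 carries only a hydrogen, and C3 carries the ortho-chlorophenyl group. C5 links to C1, and C3 links to C8. Take away C6 and O9, and a chain of four carbons is left, running C1, C5, C3, C8, with the methyl group on one end carbon and the aryl group on an inner one.

Here is the step as drawn: `C[C@H:1]1[CH:5]=[C:3](c2ccccc2Cl)[CH2:8][C:6]1=[O:9]>>C/[CH:1]=[CH:5]\[C:3](c1ccccc1Cl)=[CH2:8].[C-:6]#[O+:9]`. As drawn, from left to right, this step is a cheletropic loss of carbon monoxide from a cyclic ketone to a diene.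

Reading the drawing bond by bond, C1-C6 and C8-C6 break. C1-C5 rises to a double bond, and so does C3-C8. C5-C3 drops to a single bond. The carbon-oxygen bond C6-O9 goes from the double bond of the ketone to the triple bond drawn for carbon monoxide.

From these structures, what would one expect? The forecaster reasoned that one atom would depart with its lone pair through a single transition state and no intermediate, so the path should run in one stage. The two bonds to C6 were expected to differ. The forecaster reasoned that a bond to the methyl-bearing C1 would be weaker and would stretch more readily. It reasoned that stretching C1-C6 would spread allylic character over C1, C5 and C3 and would put the aryl group at an end of that fragment, where it should help. Stretching C8-C6 would put the aryl group on the central carbon of such a fragment, where it should help much less. C1-C6 should therefore change before C8-C6, with C8-C6 finishing as the carbon monoxide slides away.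

The forecaster judged that losing the two ring bonds in exchange for carbon monoxide and a conjugated diene would come out close to even in energy, so the transition state should sit in the middle of the path. It reasoned that two bonds would be largely broken at the saddle while the new double bonds would be only partly made. The methyl and aryl groups should take something off the climb by helping the incipient diene.

Now to the calculation, walking the path from the reactant end. Unless something else is named, an energy here is an electronic energy at B3LYP-D3(BJ)/def2-SVP in the gas phase, and a barrier is counted from the minimum at the reactant end of the path. The bond orders are of Wiberg's kind, in the IAO basis.

The overall shape of the path comes next. The blind forecast that the path would run in one stage holds: the path runs in one stage.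

The place to look is the pair of bonds from C6 to the ring, close to the top of the climb. At 50% of the stretch of the path in which the bonds change the electronic energy at B3LYP-D3(BJ)/def2-SVP in the gas phase is 56.6 kcal/mol above the minimum at the reactant end of the path, with C1-C6 at 2.08 Å (bond order 0.44), C8-C6 at 2.11 Å (0.45). Where is the top itself? The transition state lies at 53% of the stretch of the path in which the bonds change. The climb to the transition state comes out as a barrier in electronic energy above the minimum at the reactant end of the path at B3LYP-D3(BJ)/def2-SVP in the gas phase that comes to 56.8 kcal/mol. Beside it stands a barrier in electronic energy above the minimum at the reactant end of the path at ωB97M-V/def2-TZVP//B3LYP-D3(BJ)/def2-SVP in the gas phase that comes to 58.9 kcal/mol. The blind forecast of 47.0 kcal/mol for the barrier in electronic energy above the minimum at the reactant end of the path at B3LYP-D3(BJ)/def2-SVP in the gas phase came out 9.8 kcal/mol too low.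

Next, the position of the saddle. The blind forecast that the transition state would be central holds: judged by how far the bond changes have come, the transition state is central.

And the two breaking bonds, how do they compare? C1-C6 reaches half of its change at 47% of the stretch of the path in which the bonds change, and C8-C6 reaches half of its change at 47% of that stretch. C8-C6 and C1-C6 are about equally far along at the transition state. The blind forecast that C1-C6 would change before C8-C6 along the path does not hold: along the path C8-C6 and C1-C6 change together.

Past the top, the same two bonds are the ones to watch. At 77% of the stretch of the path in which the bonds change the electronic energy at B3LYP-D3(BJ)/def2-SVP in the gas phase is 49.5 kcal/mol above the minimum at the reactant end of the path, with C1-C6 at 2.38 Å (bond order 0.14), C8-C6 at 2.41 Å (0.15). At 77% of that stretch the path is not yet at its end: the energy there lies 20.3 kcal/mol above the minimum at the product end of the path. The calculation finds a reaction energy of 29.2 kcal/mol in electronic energy between the minima at the two ends of the path at B3LYP-D3(BJ)/def2-SVP in the gas phase. At this level, and between these minima, the step comes out more uphill than the forecaster's guess of close to even in energy. With the geometries unchanged, a better level, ωB97M-V/def2-TZVP, gives this step a reaction energy of +24.2 kcal/mol.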